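`C[CH:4]=[O:1].N[O:9][CH2:6][CH3:7]`

Notes on this step, for when I come back to it.

At the saddle point, six atoms form the ring in which the bonds change: C4, O1, H7, C7, C6 and O9. Start from the two molecules. `C[CH:4]=[O:1]` brings C4 and O1, joined by a double bond, with a methyl group on C4. `[CH3:7][CH2:6][O:9]N` brings a chain: an amino nitrogen on O9, O9 on C6, C6 on C7, and H7 is one of the hydrogens on C7. Reading across to the products, H7 moves from C7 to O1, so C7-H7 breaks and H7-O1 forms. O9 moves from C6 to C4, so C6-O9 breaks and O9-C4 forms. C4-O1 drops to a single bond and C6-C7 rises to a double bond. What leaves is `[CH2:7]=[CH2:6]`, built from C6 and C7; what stays is `C[CH:4]([OH:1])[O:9]N`, where C4 carries the methyl group, O1 with the former H7 on it, and O9 with its nitrogen.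

The saddle point and the minima on both sides were optimised at B3LYP-D3(BJ)/def2-SVP in the gas phase. The other two levels here, M06-2X/def2-TZVP and ωB97M-V/def2-TZVP, are single points on those geometries. Two questions are open for this one saddle point. What does going to each of these levels do to the barrier? And how high does the barrier stand at each?

One convention for everything below: energies are given in electronic energy at B3LYP-D3(BJ)/def2-SVP in the gas phase, unless something else is named, and a barrier is counted from the separated molecules.

Now the shifts, one level at a time. Going from B3LYP-D3(BJ)/def2-SVP to M06-2X/def2-TZVP//B3LYP-D3(BJ)/def2-SVP, in electronic energy in the gas phase, raises the barrier, counted from the separated molecules, by 7.1 kcal/mol. For the second single point, going from B3LYP-D3(BJ)/def2-SVP to ωB97M-V/def2-TZVP//B3LYP-D3(BJ)/def2-SVP, in electronic energy in the gas phase, raises the barrier, counted from the separated molecules, by 6.2 kcal/mol.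

As for the height itself, keeping the structures of the saddle point and of the minima on both sides as B3LYP-D3(BJ)/def2-SVP gave them, the barrier in electronic energy above the separated molecules in the gas phase is 44.9 kcal/mol at B3LYP-D3(BJ)/def2-SVP, 52.0 kcal/mol at M06-2X/def2-TZVP and 51.1 kcal/mol at ωB97M-V/def2-TZVP.

Then the other end of the step: what lies between the two sides once each molecule is relaxed on its own? The calculation gives a reaction energy of 7.0 kcal/mol in electronic energy between the separate, relaxed molecules of the two sides at B3LYP-D3(BJ)/def2-SVP in the gas phase. Next comes a reaction energy of 3.2 kcal/mol in electronic energy between the separate, relaxed molecules of the two sides at M06-2X/def2-TZVP//B3LYP-D3(BJ)/def2-SVP in the gas phase. The third entry for these notes is a reaction energy of 4.4 kcal/mol in electronic energy between the separate, relaxed molecules of the two sides at ωB97M-V/def2-TZVP//B3LYP-D3(BJ)/def2-SVP in the gas phase.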